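On seeing the two structures, the forecaster thought of a cycloaddition between a four-carbon chain with two methylene ends and a ring double bond. The drawn molecules say this much: `[CH2:5]=[CH:2][C:9](=[CH2:4])OC(C)=O` carries an acetoxy group on C9, with C4 and C5 as its methylene ends, and `O=C1[CH:7]=[CH:8]CO1` is a five-membered lactone whose double bond joins C7 and C8. C7 stands next to the lactone carbonyl, and C8 next to the ring methylene that bears the oxygen. To fix the names, partner A is `[CH2:5]=[CH:2][C:9](=[CH2:4])OC(C)=O`, which bears C2, C4, C5 and C9, and partner B is `O=C1[CH:7]=[CH:8]CO1`, which bears C7 and C8.

What must change? The bonds C5-C8 and C4-C7 form, and a new six-membered ring is closed onto the lactone. In the drawn product C2-C9 rises to a double bond, while C5-C2, C9-C4 and C8-C7 each drop to a single bond.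

Which of the new bonds would be the tighter one at the saddle point? The forecaster reasoned that the acetoxy group pushes electron density into the chain and toward its ends. It reasoned, mistakenly, that the carbonyl makes C7 the electron-poor end of the ring double bond and that C8 would be less polarised; the electron-poor end is in fact C8, the carbon β to the carbonyl. The forecaster concluded that C4-C7 should be the shorter contact and that C5-C8 should be the longer one.

How high would the climb be? The forecaster argued that the cost of bringing two molecules together should weigh on the free energy, and it thought that the pairing of the two partners should keep the barrier away from the extreme.

Where on the way would the saddle point lie? The forecaster reasoned that both new bonds would still be long against their final lengths and that the chain would still be close to planar, so it expected an early transition state.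

Now the calculation, beginning with the geometry. The reacting atoms form a ring of six atoms at the saddle point, in the exo arrangement, and the path runs in one stage. The optimised structure has C5-C8 measuring 2.19 Å at the transition state. On this distance, the forecast of 2.58 Å for C5-C8 came out 0.39 Å too long.

The other contact comes next: the same structure shows C4-C7 measuring 2.32 Å. The forecast of 2.12 Å for C4-C7 came out 0.20 Å too short. Side by side, C5-C8 at the transition state, 2.19 Å, is shorter than C4-C7, 2.32 Å. For reference, the finished ring has C5-C8 measuring 1.54 Å at the product end of the path and C4-C7 measuring 1.53 Å.

How far have the bonds come? A word on the measures: the charges are IAO charges and the bond orders are of Wiberg's kind, in the IAO basis, at B3LYP-D3(BJ)/def2-SVP. By that count C5-C8 stands at 39% of its change in bond order at the transition state, and C4-C7 stands at 31% of its change in bond order. For the pair, on average the two forming bonds stand at 35% of their change in bond order. Among the bonds of the old framework the calculation finds a bond order of 1.32 for C2-C9 and a bond order of 1.46 for C8-C7. As to the place of the saddle point on the path, the blind forecast that the transition state would be early holds: the saddle point is early.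

What does it cost to get there? For what follows, energies are given in free energy (harmonic, 1 M) at ωB97M-V/def2-TZVP//B3LYP-D3(BJ)/def2-SVP in the gas phase, unless something else is named, and a barrier is counted from the separated molecules. The electronic part can be taken apart into the bending of each molecule and what they give each other: the 20.0 kcal/mol of electronic energy to distort partner A, the 10.7 kcal/mol of electronic energy to distort partner B and the electronic interaction energy of -18.4 kcal/mol between them add up to the barrier of 12.3 kcal/mol in electronic energy above the separated molecules at B3LYP-D3(BJ)/def2-SVP in the gas phase.

Where does the path end? The product side is reached with a reaction energy of -28.7 kcal/mol in free energy (harmonic, 1 M) between the separate, relaxed molecules of the two sides at ωB97M-V/def2-TZVP//B3LYP-D3(BJ)/def2-SVP in the gas phase.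

That leaves the height of the climb itself. The two molecules meet a barrier in free energy (harmonic, 1 M) above the separated molecules at ωB97M-V/def2-TZVP//B3LYP-D3(BJ)/def2-SVP in the gas phase that comes to 31.5 kcal/mol. Against this value, the blind forecast of 25.0 kcal/mol for the barrier in free energy (harmonic, 1 M) above the separated molecules at ωB97M-V/def2-TZVP//B3LYP-D3(BJ)/def2-SVP in the gas phase came out 6.5 kcal/mol too low.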